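How far does the computed value for this step shift from one method to the other, and what margin should I keep on a further step of its kind?

Start with what sits at the reacting atoms in `C[C:9]#[N+:7][S-:1].COC[C:4]#[N:8]>>COC[c:4]1[s:1][n:7][c:9](C)[n:8]1`: C9 carries a methyl group, C4 carries a methoxymethyl group, and N7 stands between C9 and S1. As drawn, from left to right, this step is a 1,3-dipolar cycloaddition of a nitrile sulfide to a nitrile.

The nitrile sulfide, `C[C:9]#[N+:7][S-:1]`, is a chain of C9, N7 and S1: C9 is triple-bonded to N7, which has a formal positive charge, and S1, singly bonded to N7, has a formal negative charge. The nitrile, `COC[C:4]#[N:8]`, has C4 triple-bonded to N8, a terminal atom with nothing else on it. The product, `COC[c:4]1[s:1][n:7][c:9](C)[n:8]1`, is a neutral five-membered ring with S1, N7, C9, N8 and C4 around it. On the product side C9-N8 is a new bond, and S1-C4 is a second new bond that closes the ring. No bond between the labelled atoms is gone. C9-N7 and N8-C4, each a triple bond on the left, stand as ring bonds on the right.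

The energies are electronic, in the gas phase; both levels are run on one set of geometries, from B3LYP-D3(BJ)/def2-SVP; each reaction energy is taken between the separate, relaxed molecules of the two sides. For this step the calculation gives a reaction energy of -53.5 kcal/mol at B3LYP-D3(BJ)/def2-SVP and of -50.3 kcal/mol at B3LYP-D3(BJ)/def2-TZVP; the shift is +3.2 kcal/mol. For this class (61 counted steps), the median shift is +3.3 kcal/mol, with eight of ten between +2.6 kcal/mol and +4.0 kcal/mol; this step, one of those counted, lies inside that span. Given a further step of the class, add 3.3 kcal/mol to its reaction energy at B3LYP-D3(BJ)/def2-SVP to estimate the one at B3LYP-D3(BJ)/def2-TZVP, allowing 0.7 kcal/mol, as far as that span reaches from the median; the margin is on the shift between the two levels alone, not on how accurate either level is. This step by the rule: -53.5 kcal/mol plus 3.3 kcal/mol comes to -50.2 kcal/mol; the calculation at B3LYP-D3(BJ)/def2-TZVP has -50.3 kcal/mol; the two values lie 0.1 kcal/mol apart, inside the margin.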